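In `C[CH:6]=[CH2:7].[H]/N=[CH:3]\[CH:5](C)C>>C[C:5](C)=[C:3]=N.C[CH2:6][CH3:7]`, the bonds to be made are C6-H5 and C7-H3, and the bonds to be broken are H5-C5 and H3-C3. What has to be known at the outset is where each hydrogen starts and where it ends. H3 is bound to C3, the carbon that carries the double bond to nitrogen. H5 is bound to C5, the neighbouring carbon with its two methyl groups. Both hydrogens end on the alkene: the former H5 on C6, which bears the methyl group, and the former H3 on the terminal C7. The drawn products settle the two remaining changes: C6-C7 drops to a single bond, and C5-C3 rises to a double bond. In `C[C:5](C)=[C:3]=N`, C3 stands between two double bonds, one to C5 and one to nitrogen, while `CCC` has none.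

The saddle point of this step was located, along with the minima on both sides, at B3LYP-D3(BJ)/def2-SVP, and there the reacting atoms C5, H5, C6, C7, H3 and C3 form a ring of six atoms. Every other level is a single point on those geometries. Three questions stay open. How far does the barrier at B3LYP/def2-SVP differ from the one at the geometry's own level? How far does the one at ωB97M-V/def2-TZVP differ? And what sign does the reaction energy take at each of the three levels?

What follows is electronic energy at B3LYP-D3(BJ)/def2-SVP in the gas phase wherever nothing else is named, with each barrier counted from the separated molecules.

The size of each shift has to be known ahead of any barrier. Start with the level that shares its basis set with the geometry's own. Going from B3LYP-D3(BJ)/def2-SVP to B3LYP/def2-SVP//B3LYP-D3(BJ)/def2-SVP, in electronic energy in the gas phase, raises the barrier, counted from the separated molecules, by 5.6 kcal/mol. Then comes the remaining level, which carries another basis set as well. Going from B3LYP-D3(BJ)/def2-SVP to ωB97M-V/def2-TZVP//B3LYP-D3(BJ)/def2-SVP, in electronic energy in the gas phase, raises the barrier, counted from the separated molecules, by 10.1 kcal/mol.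

Those are differences only, and a careful reader still has to ask what each level returns for the barrier itself. On the geometries optimised at B3LYP-D3(BJ)/def2-SVP, the saddle point's and those of the minima on both sides, the barrier in electronic energy above the separated molecules in the gas phase comes to 52.0 kcal/mol at B3LYP-D3(BJ)/def2-SVP, 57.6 kcal/mol at B3LYP/def2-SVP and 62.1 kcal/mol at ωB97M-V/def2-TZVP.

The last question concerns the two sides of the reaction, with the saddle point left out of the account. The geometry's own level returns a 0.5 kcal/mol reaction energy in electronic energy between the separate, relaxed molecules of the two sides at B3LYP-D3(BJ)/def2-SVP in the gas phase. The first single point brings a -0.6 kcal/mol reaction energy in electronic energy between the separate, relaxed molecules of the two sides at B3LYP/def2-SVP//B3LYP-D3(BJ)/def2-SVP in the gas phase. The second one ends on a 2.3 kcal/mol reaction energy in electronic energy between the separate, relaxed molecules of the two sides at ωB97M-V/def2-TZVP//B3LYP-D3(BJ)/def2-SVP in the gas phase.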